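`CC(C)/[CH:4]=[S+:3]/[O-:6].C1CC([CH:7]=[CH2:5])C1`

What does a dimethylcarbamoyl group on C7, in place of a cyclobutyl group, do to this reaction?

Let us begin with what stays the same. Both reactions start from `CC(C)/[CH:4]=[S+:3]/[O-:6]`, where C4 carries an isopropyl group and is double-bonded to S3, and S3 carries O6. The formal charges are positive on S3 and negative on O6. Both partners of this molecule have a carbon-carbon double bond between C7 and C5, with C5 as a methylene end. The cyclobutyl member, as drawn, is `CC(C)/[CH:4]=[S+:3]/[O-:6].C1CC([CH:7]=[CH2:5])C1>>CC(C)[C@H:4]1[S:3][O:6][CH2:5][C@@H:7]1C1CCC1`. The same bonds change in both reactions. C4-C7 and O6-C5 form, C4-S3 drops to a single bond, and C7-C5 drops to a single bond. The product holds a ring of five atoms: C4, S3, O6, C5 and C7.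

Now the one difference. The partner is `C1CC([CH:7]=[CH2:5])C1` in the cyclobutyl member and `CN(C)C(=O)[CH:7]=[CH2:5]` in the dimethylcarbamoyl member. The group stands directly on C7, and C7 is one end of the new bond C4-C7. That leaves three questions. How high is each barrier? How do the two new bonds share the work at each transition state? Where does each step end?

Take the barrier to begin with. What follows is electronic energy at ωB97M-V/def2-TZVP on geometries from B3LYP-D3(BJ)/def2-SVP in the gas phase wherever nothing else is named, with each barrier counted from the separated molecules. For this pair, going from the dimethylcarbamoyl member to the cyclobutyl member raises the barrier in electronic energy above the separated molecules at ωB97M-V/def2-TZVP//B3LYP-D3(BJ)/def2-SVP in the gas phase by 4.4 kcal/mol, from 17.8 kcal/mol to 22.2 kcal/mol.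

Next, look at each transition state. In both members the reacting atoms form a ring of five atoms, and the shape is exo; in the dimethylcarbamoyl member the amide carbonyl group is s-trans to the reacting C7-C5 double bond. Bond orders are Wiberg bond orders in the IAO basis, at B3LYP-D3(BJ)/def2-SVP. Start with C4-C7, the bond that ends on the atom bearing the group, and ask how it stands beside O6-C5. At the transition state of the cyclobutyl member, C4-C7 and O6-C5 are about equally far along, and O6-C5 and C4-C7 are about equally far along at the transition state of the dimethylcarbamoyl member.

How do the two members compare on these measures of progress? The two members are about the same in the mean share of their change in bond order that the two forming bonds have made, the share of its change in bond order that C4-C7 has made, the share of its change in bond order that O6-C5 has made and the synchronicity, all at the transition state. And where on the path does the saddle point lie? The transition state is early in both members.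

Then there is the end of the step. The reaction energy in electronic energy between the separate, relaxed molecules of the two sides at ωB97M-V/def2-TZVP//B3LYP-D3(BJ)/def2-SVP in the gas phase for the dimethylcarbamoyl member, -36.6 kcal/mol, and that for the cyclobutyl member, -36.3 kcal/mol, are about the same.

Finally, to see how far the effect hangs on the method, note that the barrier in electronic energy above the separated molecules at B3LYP-D3(BJ)/def2-SVP in the gas phase for the cyclobutyl member, 11.1 kcal/mol, is higher than that for the dimethylcarbamoyl member, 5.6 kcal/mol.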